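`[RhH:5]<-1(<-[C-:4]#[O+])(<-[P](C2CCCCC2)(C2CCCCC2)C2CCCCC2)(<-[CH:2](=[CH2:6]1)[C@](Cl)(CBr)CC[C@@H](Br)C(C)(C)Cl)<-[C-:1]#[O+]`

The phosphine with its cyclohexyl rings, the carbonyl ligands and the long side chain with its chlorine and bromine atoms stay the same on both sides of the step, and Rh5 stays on C2 throughout: `[RhH:5]<-1(<-[C-:4]#[O+])(<-[P](C2CCCCC2)(C2CCCCC2)C2CCCCC2)(<-[CH:2](=[CH2:6]1)[C@](Cl)(CBr)CC[C@@H](Br)C(C)(C)Cl)<-[C-:1]#[O+]>>[Rh:5]([C@@H:2]([C@@](Cl)(CC[C@H](C(C)(Cl)C)Br)CBr)[CH3:6])(<-[C-:1]#[O+])(<-[P](C1CCCCC1)(C1CCCCC1)C1CCCCC1)<-[C-:4]#[O+]` Geometries and energies were taken from a neural network potential named OrbMol v2. An arrow in the drawing shows a ligand atom that lends electrons to the metal, and neighbouring carbons with arrows are held side-on as one unit. At the start Rh5 carries tricyclohexylphosphine and two carbon monoxide ligands. Rh5 also holds H5 and the alkene C2-C6. As drawn, C6-H5 forms, and Rh5-H5 and Rh5-C6 break. What happens here is a hydride shift from rhodium to the end carbon of a bound alkene. At the start the alkene lies across the line from Rh5 to H5, so its turn is part of the climb. One arrangement of the ligands was computed.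

The forecaster was given a note on the starting form, the drawing and the kind of step, and no number. It read the metal as a crowded hydride, in which the carbonyls, strong acceptors, made the hydrogen less hydridic, while the phosphine, a strong donor, held the alkene firmly through backbonding. It judged C6 unhindered and easily reached, but rhodium had to stay on C2, right beside a fully substituted carbon bearing chlorine and a bromomethyl arm, and this put the bulk of the branched alkyl near the phosphine, so it placed the barrier above that of a simple terminal alkene. It expected the product, an alkyl with fewer ligands perhaps helped by a weak agostic or halogen contact, to lose the hold on the alkene and gain a weak, hindered rhodium-carbon bond along with the new carbon-hydrogen bond, so it called the step slightly uphill despite some relief of crowding. It pictured the transfer as early to middling, through a tight cyclic arrangement in which Rh5-H5 stretched only modestly and C6-H5 stayed long but clearly bonding.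

What, then, does the calculation give? OrbMol v2 was fitted to ωB97M-V/def2-TZVPD, and a small network trained at that level on like steps corrected its electronic energies. Zero-point energy is missing from the electronic energies, while a hydrogen moves in this step. The zero is the starting minimum, with gas-phase electronic energy. The step climbs over a barrier of 16.3 kcal/mol. A single starting conformer underlies the barrier. The guess of 14.0 kcal/mol for the barrier was 2.3 kcal/mol too low. The second minimum sits 6.7 kcal/mol below the first. The product form faces a return barrier of 23.0 kcal/mol. The guess for end minus start, 2.0 kcal/mol, turned out 8.7 kcal/mol too high.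

The path of H5 comes next. Rh5-H5 moves from 1.55 Å in the reactant form to 1.61 Å at the transition state. For Rh5-H5 at the saddle the guess was 1.63 Å, 0.02 Å too long. C6-H5 is 1.63 Å in the transition structure and 1.09 Å in the product form. The guess for C6-H5 in the transition structure, 1.72 Å, proved 0.09 Å too long. Rh5-C6 comes to 2.21 Å in the transition state. The angle C2-Rh5-H5 is 76° at the saddle point, and the angle Rh5-H5-C6 is 86° at the saddle point. C2-C6 is 1.40 Å in the reactant form, 1.44 Å at the saddle point and 1.54 Å in the product form. At the saddle point Rh5-C4 reads 1.95 Å; it is 1.94 Å in the reactant form and 1.88 Å in the product form. Rh5-C1 is 1.92 Å in the reactant form and 1.90 Å in the transition state.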